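Student: How high is the barrier when the ethyl group of `CCNC(C)(C)O` hops from nitrogen to oxygen, and what does the saddle point look like?

Tutor: Let us begin with somebody who had only the drawings. The forecaster pictured a ring of four atoms at the saddle point. It reasoned that the oxygen and the nitrogen both hang on one carbon, so that they should subtend a small angle at the migrating carbon. The forecaster concluded that a linear substitution geometry could not be reached. The migrating carbon was expected to sit roughly equidistant between the two heteroatoms, and both partial bonds were expected to be stretched beyond normal single bonds. The forecaster thought that the forming bond should be the slightly shorter of the two because oxygen is the smaller atom. On the energy, the forecaster argued that neither heteroatom should be a good leaving group in an uncharged molecule, so it expected a very high barrier. The forecaster judged that the methyl groups would help only a little. With the two partial bonds expected to be similarly developed, the forecaster placed its guess for the transition state in the middle between the two sides.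

Now read the labelled reaction yourself: `C[CH2:7][NH:6][C:2](C)(C)[OH:4]>>C[C:2](C)=[NH:6].C[CH2:7][OH:4]`. In the reactant C7 is the methylene carbon of the ethyl group on N6, and C2 carries N6, O4 and two methyl groups. Between reactant and products C7-O4 forms, C7-N6 breaks and C2-O4 breaks, while C2-N6 rises to a double bond. The products are the imine `C[C:2](C)=[NH:6]` and the alcohol `C[CH2:7][OH:4]`. The four atoms C7, N6, C2 and O4 make up the ring at the saddle point.

The geometry comes next. At the saddle point the calculation gives 2.04 Å for C7-O4 and 2.38 Å for C7-N6 and 1.64 Å for C2-O4 at the transition state. For what lies behind these lengths a word on terms is needed: by bond order is meant the Wiberg bond order in the IAO basis, by charge the IAO charge, at B3LYP-D3(BJ)/def2-SVP on the data set's geometries. The calculation then gives C7-O4 with a bond order of 0.40 at the transition state and C7-N6 with a bond order of 0.40. The two bonds at C2 show C2-O4 with a bond order of 0.63 and C2-N6 with a bond order of 1.29. On how much of its change each bond has made: C7-O4 stands at 40% of its change in bond order, C7-N6 stands at 60% of its change in bond order, and C2-O4 stands at 31% of its change in bond order. Comparing the two bonds at C7: at the transition state, C7-N6 is further along than C7-O4. Over the set, the three forming and breaking bonds have made 44% of their change in bond order on average at the transition state. The charges on the ring atoms are also worth a look. The calculation puts a charge of -0.05 e on C7 and a charge of -0.61 e on N6, and beside them a charge of 0.32 e on C2 and a charge of -0.53 e on O4.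

That brings us to your question about height. A note on conventions: what follows is electronic energy at B3LYP-D3/TZVP in the gas phase wherever nothing else is named, with each barrier counted from the reactant as the data set optimised it on its own. The saddle point and the energies, at B3LYP-D3/TZVP, come from the RGD1 data set, which assigned the saddle point to this reaction with a trained classifier and reports no path followed from it at a DFT level; ours, on the data set's geometries, are the bond orders and charges, at B3LYP-D3(BJ)/def2-SVP. For the forward step the calculation gives a barrier in electronic energy at B3LYP-D3/TZVP in the gas phase (above the reactant as the data set optimised it on its own) that comes to 88.0 kcal/mol. For the balance between the two sides it gives a reaction energy in electronic energy at B3LYP-D3/TZVP in the gas phase (between the molecules of the two sides, each as the data set optimised it on its own) that comes to 13.6 kcal/mol. For the way back it gives a reverse barrier of 74.4 kcal/mol in electronic energy at B3LYP-D3/TZVP in the gas phase (above the separate products, each as the data set optimised it on its own).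

Now the forecast, item by item. On the forming bond: the blind forecast of 2.00 Å for C7-O4 at the transition state came out 0.04 Å too short, which counts as a hit. On the breaking bond at the same carbon: the forecast of 2.10 Å for C7-N6 came out 0.28 Å too short. On the position of the saddle point: the blind forecast that the transition state would be central holds: this is a central transition state. On the height: the blind forecast of 58.0 kcal/mol for the barrier in electronic energy at B3LYP-D3/TZVP in the gas phase (above the reactant as the data set optimised it on its own) came out 30.0 kcal/mol too low.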